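`CS[C:8](=[S:6])[O:2][c:9]1ccc(C2CCC2)cc1`

We have two bonds on the board today, C9-S6 to make and C9-O2 to break, in this reaction: `CS[C:8](=[S:6])[O:2][c:9]1ccc(C2CCC2)cc1>>CS[C:8]([S:6][c:9]1ccc(C2CCC2)cc1)=[O:2]`. The step drawn here, read from left to right, is a 1,3 shift of an aryl group from oxygen to sulfur in O-aryl thiono compounds.

Let us read the left-hand structure slowly. C9 is a carbon of the benzene ring, and O2 links it to C8. Across that ring stands a cyclobutyl group. C8 has three neighbours: S6 through a double bond, O2 through a single bond, and the sulfur of a methylthio group.

Now the right-hand structure. C9 is bound to S6, and O2 stands on C8 alone. The methylthio group and the cyclobutyl group appear on this side just as they did on the left. Both O2 and S6 are attached to C8 on either side of the arrow, so C9 moves between two atoms of one carbon centre. O2-C8 rises to a double bond, and C8-S6 drops to a single bond. Every bond we have named so far ends at C9 or C8.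

We fix our terms now. Here the level is B3LYP-D3(BJ)/def2-SVP in the gas phase, energies are told in electronic energy and a barrier is measured from the minimum at the reactant end of the path, save where something else is named. Bond orders are Wiberg bond orders in the IAO basis.

We put our finger on C9 and look at its two contacts, S6 and O2. Once 5% of the stretch of the path in which the bonds change lies behind, the electronic energy at B3LYP-D3(BJ)/def2-SVP in the gas phase has come to 18.8 kcal/mol above the minimum at the reactant end of the path; C9-S6 measures 2.58 Å (bond order 0.07), C9-O2 measures 1.49 Å (0.87).

C9 stays the atom to watch, and C8 stays bound to O2 and S6 in both drawn structures. How high is the top of this path? The climb comes out as a barrier of 40.8 kcal/mol in electronic energy above the minimum at the reactant end of the path at B3LYP-D3(BJ)/def2-SVP in the gas phase. Beside it stands a barrier of 42.4 kcal/mol in electronic energy above the minimum at the reactant end of the path at ωB97M-V/def2-TZVP//B3LYP-D3(BJ)/def2-SVP in the gas phase.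

Where on the path does the transition state lie? 47% of the stretch of the path in which the bonds change lies before the transition state. And how far have C9-S6 and C9-O2 changed there in bond order, taken as a pair? The two forming and breaking bonds have made 53% of their change in bond order at the transition state, on average: by that measure (under 40% early, over 60% late) it is central; where it lies on the way, in per cent of the stretch, is another measure. Along the path the bonds change in one stage.

We stay with C9-S6 and C9-O2 and move along the path to the close of the stretch. Once 100% of the stretch of the path in which the bonds change lies behind, the electronic energy at B3LYP-D3(BJ)/def2-SVP in the gas phase has come to 11.3 kcal/mol above the minimum at the reactant end of the path; C9-S6 measures 1.97 Å (bond order 0.94), C9-O2 measures 2.31 Å (0.03). At 100% of that stretch the path is not yet at its end: the energy there lies 24.8 kcal/mol above the minimum at the product end of the path. The calculation gives a reaction energy of -13.5 kcal/mol in electronic energy between the minima at the two ends of the path at B3LYP-D3(BJ)/def2-SVP in the gas phase.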